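`CC[N:3]=[N+:1]=[N-:5].FC(F)(F)[C:4]#[N:7]`

N3-C4 and N5-N7 are the bonds that have to be made in `CC[N:3]=[N+:1]=[N-:5].FC(F)(F)[C:4]#[N:7]>>CC[n:3]1[n:1][n:5][n:7][c:4]1C(F)(F)F`, and no bond has to be broken outright. As drawn, from left to right, this step is a 1,3-dipolar cycloaddition of an organic azide to a cyano group.

What does each molecule bring? The azide is ethyl azide, a chain of three nitrogens in the order N3, N1, N5. N3 carries the ethyl group, N1 a formal positive charge and N5 a formal negative charge. The other molecule is trifluoroacetonitrile: C4 is joined by a triple bond to N7 and carries the trifluoromethyl group.

Which end meets which? The two ends of the azide chain take up the two atoms of the cyano group: N3 bonds to C4, and N5 bonds to N7.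

What is new in the product? A five-membered ring of four nitrogens and one carbon, closed by those two bonds. The ethyl group on N3 and the trifluoromethyl group on C4 now stand on neighbouring ring atoms, C4-N7 is a ring bond, and the formal charges of the azide are gone from the drawing.

Barriers from the separated molecules, in electronic energy, in the gas phase, on geometries optimised at B3LYP-D3(BJ)/def2-SVP. Between B3LYP-D3(BJ)/def2-SVP and ωB97M-V/def2-TZVP this step's barrier moves by +5.6 kcal/mol: from 11.4 kcal/mol to 17.0 kcal/mol. Of its class 31 steps are computed alike: for them that move has a median of +5.5 kcal/mol, and eight of ten lie between +4.8 kcal/mol and +8.6 kcal/mol: this step lies inside that span. Take the barrier at B3LYP-D3(BJ)/def2-SVP of a next step computed alike and add the median of its class; the barrier at ωB97M-V/def2-TZVP should lie within 3.1 kcal/mol of that: in the class itself that held for eight of ten or more of the steps. Left as it stands, this step's 11.4 kcal/mol at B3LYP-D3(BJ)/def2-SVP lies 5.6 kcal/mol from its barrier at ωB97M-V/def2-TZVP; once the median is added the distance is 0.1 kcal/mol (the sum: 16.9 kcal/mol): within the allowance. This step is itself among the 31 steps counted.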